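Let us begin with the ring of atoms in which the bonds change: at the saddle point the reacting atoms form a ring of five, and the reaction as drawn names them: `C/[N:5]=[N+:9](\C)[N-:6]c1ccc(F)cc1.C[C:8]#[CH:1]>>C[N:5]1[N:9](C)[N:6](c2ccc(F)cc2)[C:8](C)=[CH:1]1`. The step drawn here, read from left to right, is a 1,3-dipolar cycloaddition of an azimine to an alkyne.

What are the molecules? On the left you have the azimine `C/[N:5]=[N+:9](\C)[N-:6]c1ccc(F)cc1`, whose reacting part is a chain of three nitrogens, N5, N9 and N6. Its partner is propyne, `[CH:1]#[C:8]C`, with the triple bond between C8 and C1. On the right stands `CC1=CN(C)N(C)N1c1ccc(F)cc1`, a five-membered ring of three nitrogens and two carbons, and you will find no formal charge anywhere in it.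

Now look closely at the nitrogen chain. N9, the middle atom, carries the formal positive charge. N6, at one end of the chain, carries the formal negative charge. N5, at the other end, is formally neutral and is joined to N9 by a double bond.

Which bonds have to change? Two bonds form, N5-C1 and N6-C8, and each joins an end of the nitrogen chain to one carbon of the triple bond. In the same step N5-N9 drops to a single bond and C1-C8 drops to a double bond. The link between N9 and N6 is drawn as a single line on both sides of the arrow.

What does this step bear at the reacting atoms? Every atom of the chain has a group on it: a methyl group on N5, a methyl group on N9 and a para-fluorophenyl group on N6. On the alkyne, C8 bears a methyl group and C1 bears a hydrogen.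

Which carbon goes to which nitrogen? As drawn, C1, the carbon with the hydrogen, meets N5, the end with the methyl group. C8, the carbon with the methyl group, meets N6, the end with the para-fluorophenyl group. Walk round the ring of the product and you pass N5, N9, N6, C8 and C1, then return to N5. You will see that the methyl group on C8 and the para-fluorophenyl group on N6 now stand on neighbouring ring atoms, and so do the hydrogen on C1 and the methyl group on N5.

Energies are electronic, at B3LYP-D3(BJ)/def2-SVP in the gas phase, counted from the complex of the two partners; how far a bond has come means the share made of its change in Wiberg bond order between the path's two ends. The barrier comes to 21.1 kcal/mol, the reaction energy to -46.6 kcal/mol. At the saddle point N5-C1 measures 2.01 Å (bond order 0.40) and N6-C8 measures 2.24 Å (bond order 0.30). 34%: so far, on the mean, the two forming bonds have come at the saddle point; over 158 steps of the class, computed alike, the median is 30%, and the middle eight tenths run from 28% to 32%: this step lies over the upper end of that span. Up to a reaction energy of -51.5 kcal/mol, their median, these steps make up the more downhill half, with saddle points at a median of 29%; the other half at 30%: within a point of each other: in this class the two halves do not part; this step is of the less downhill half. Three classes, computed alike and ordered by their median reaction energies, each with that median and, behind it, the median of how far the bonds have come at its saddle points: this step's class, 158 steps: -51.5 kcal/mol, 30%; a retro-Diels-Alder loss of an alkene from a bicyclooctadiene to an arene, 43 steps: -10.3 kcal/mol, 50%; an electrocyclic ring opening of a cyclobutene, 210 steps: -9.5 kcal/mol, 45%. A next step of this step's class has 2 points to allow for around the class's median: eight of ten or more of its steps keep within that.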